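A: In `N#C[C:1](=[CH2:6])[CH-:5][N+:4]#[C:8]C1CC1>>N#C[C:1]1=[CH:5][N:4]=[C:8](C2CC2)[CH2:6]1`, a cyano group stands on C1, a cyclopropyl group stands on C8, and C6 is a methylene end joined to C1 by a double bond. C5 carries a formal negative charge and N4 a formal positive charge.

B: What class of step is this?

A: The step drawn here, read from left to right, is a 1,5-electrocyclisation of a C-vinyl nitrile ylide.

B: Which bonds have to change, going by the drawing?

A: C8-C6 forms. C5-C1 rises to a double bond, C1-C6 drops to a single bond, and C8-N4 drops to a double bond. Nothing breaks as drawn. The product `N#CC1=CN=C(C2CC2)C1` holds a five-membered ring.

B: So the two ends of the chain have to meet. How long is the new bond at the saddle point?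

A: The optimised structure has a C8-C6 distance of 2.46 Å at the transition state, to set beside a C8-C6 distance of 1.51 Å at the product end of the path. Bond orders are Wiberg bond orders in the IAO basis and charges are IAO charges, at B3LYP-D3(BJ)/def2-SVP.

B: Then how far has the new bond come, and where does that place the saddle point on the path?

A: C8-C6 stands at 24% of its change in bond order at the transition state, and the saddle point is early.

B: What about the bonds of the chain itself?

A: The calculation finds C5-C1 with a bond order of 1.28 at the transition state, C1-C6 with a bond order of 1.50 and C8-N4 with a bond order of 1.88.

B: Does the path pause anywhere on its way?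

A: The path has a single stage.

B: How does charge sit on the two closing atoms?

A: On the nitrile carbon, the calculation has a charge of 0.01 e on C8 at the reactant end of the path beside a charge of 0.07 e on C8 at the transition state. On the methylene end, it has a charge of -0.29 e on C6 at the reactant end of the path beside a charge of -0.31 e on C6 at the transition state.

B: Now the energies. What convention do they follow?

A: Unless something else is named, an energy here is a free energy (harmonic, 1 M) at ωB97M-V/def2-TZVP on geometries from B3LYP-D3(BJ)/def2-SVP in the gas phase and a barrier is counted from the minimum at the reactant end of the path.

B: How high is the climb?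

A: The step needs a barrier that comes to 9.3 kcal/mol above the minimum at the reactant end of the path, in free energy (harmonic, 1 M) at ωB97M-V/def2-TZVP//B3LYP-D3(BJ)/def2-SVP in the gas phase.

B: And where does it end?

A: It ends with a -49.4 kcal/mol reaction energy between the minima at the two ends of the path, in free energy (harmonic, 1 M) at ωB97M-V/def2-TZVP//B3LYP-D3(BJ)/def2-SVP in the gas phase.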